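What has to be made and broken, bond by bond, in `Cl[C:4]#[N+:9][O-:3].CO[C@H](C)[CH:7]=[O:1]>>CO[C@H](C)[C@@H:7]1[O:3][N:9]=[C:4](Cl)[O:1]1`?

Two bonds form, C4-O1 and O3-C7, and O1-C7 drops to a single bond. As drawn, from left to right, this step is a 1,3-dipolar cycloaddition of a nitrile oxide to a carbonyl group. On the left stand two molecules. The nitrile oxide is `[O-:3][N+:9]#[C:4]Cl`, a chain in which C4 bears the chlorine atom, C4 is triply bonded to N9, and N9 is bonded to O3. N9 carries a formal positive charge and O3 a formal negative one. The carbonyl partner is the aldehyde `CO[C@H](C)[CH:7]=[O:1]`, with O1 double-bonded to C7. C7 bears one hydrogen and a neighbouring carbon, and that neighbour holds a methoxy group, a methyl group and a hydrogen, which makes it a stereocentre. On the right stands one molecule, `CO[C@H](C)[C@@H:7]1[O:3][N:9]=[C:4](Cl)[O:1]1`, built on a five-membered ring that runs C7, O3, N9, C4, O1 and back to C7. In that ring C4-N9 is drawn as a double bond, and the chlorine atom stands on C4. All atoms of the product are formally neutral. C7 is drawn with a defined configuration, a second stereocentre beside the first.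

All energies are electronic energies in the gas phase; by reaction energy is meant the difference between the separate, relaxed molecules of the two sides; the geometries come from B3LYP-D3(BJ)/def2-SVP and stay the same at both levels. For this step the calculation gives a reaction energy of -41.8 kcal/mol at B3LYP-D3(BJ)/def2-SVP and of -49.7 kcal/mol at ωB97M-V/def2-TZVP: a shift of -7.9 kcal/mol. Over 73 counted steps of this class, shifts run from -9.0 kcal/mol to -6.8 kcal/mol in eight cases of ten, with a median of -7.9 kcal/mol; among those counted, this step lies inside that span. As to a further step of the class, take 7.9 kcal/mol off its reaction energy at B3LYP-D3(BJ)/def2-SVP to estimate the one at ωB97M-V/def2-TZVP, give or take 1.1 kcal/mol, as far as that span reaches from the median; the margin is on the shift between the two levels alone, not on how accurate either level is. Worked on this step, -41.8 kcal/mol less 7.9 kcal/mol makes -49.7 kcal/mol: the value at ωB97M-V/def2-TZVP, to the tenth.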